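In `C=C/[C:9](N(C)C)=[CH:5]\[CH:6]=[CH:1]/[CH3:8]>>C=C[C@@H:9](N(C)C)/[CH:5]=[CH:6]\[CH:1]=[CH2:8]`, C8 is a methyl carbon bonded to C1 and holding H8, while C9 bears a dimethylamino group and a vinyl group. Between these two carbons run C1, C6 and C5, with double bonds at C1-C6 and C5-C9.

The step drawn here, read from left to right, is a [1,5]-sigmatropic hydrogen shift.

Which bonds must change? H8-C8 breaks and H8-C9 forms. C8-C1 rises to a double bond, and C6-C5 rises to a double bond. C1-C6 drops to a single bond, and C5-C9 drops to a single bond. The product keeps the vinyl group and the dimethylamino group on C9, which now carries the former H8.

How high should the barrier be? The forecaster reasoned that the chain would have to bend into a U shape. It expected that bending to cost part of the conjugation, and it expected a carbon-hydrogen bond to be partly broken at the top. The nitrogen lone pair should raise the energy of the terminus that receives the hydrogen and so lower the barrier somewhat. The vinyl group should add a little further delocalization. The forecaster argued that an uphill reaction would push the saddle point later and higher.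

And where should the step end? The forecaster pictured a reactant with the nitrogen lone pair, the vinyl group and the diene all in communication. It expected the product to lose that enamine conjugation and one alkyl substituent on an alkene. It concluded that the step should be endothermic.

What does the calculation say about the height? Unless something else is named, barriers are counted from the reactant at its lowest located minimum and given in electronic energy, in the gas phase, at ωB97M-V/def2-TZVP//B3LYP-D3(BJ)/def2-SVP. For this shift the calculation finds a barrier that comes to 45.0 kcal/mol in electronic energy above the reactant at its lowest located minimum at ωB97M-V/def2-TZVP//B3LYP-D3(BJ)/def2-SVP in the gas phase. The blind forecast of 33.0 kcal/mol for the barrier in electronic energy above the reactant at its lowest located minimum at ωB97M-V/def2-TZVP//B3LYP-D3(BJ)/def2-SVP in the gas phase turned out 12.0 kcal/mol too low.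

From where else can the count begin? Another starting point lies on the path itself, and there the step has a barrier that comes to 42.1 kcal/mol in electronic energy above the minimum at the reactant end of the path at ωB97M-V/def2-TZVP//B3LYP-D3(BJ)/def2-SVP in the gas phase.

Does the level of theory move the number? Keeping the structures of the saddle point and of the minima on both sides as B3LYP-D3(BJ)/def2-SVP gave them, the barrier in electronic energy above the reactant at its lowest located minimum in the gas phase is 42.9 kcal/mol at B3LYP-D3(BJ)/def2-SVP, 44.8 kcal/mol at M06-2X/6-311+G(d,p), 42.1 kcal/mol at PBE0-D3(BJ)/def2-TZVP, 44.3 kcal/mol at ωB97X-D/6-311+G(d,p) and 45.0 kcal/mol at ωB97M-V/def2-TZVP. Each of these values can be set against the level that supplied the geometries. Going from B3LYP-D3(BJ)/def2-SVP to M06-2X/6-311+G(d,p)//B3LYP-D3(BJ)/def2-SVP, in electronic energy in the gas phase, raises the barrier, counted from the reactant at its lowest located minimum, by 1.9 kcal/mol. Likewise, going from B3LYP-D3(BJ)/def2-SVP to ωB97X-D/6-311+G(d,p)//B3LYP-D3(BJ)/def2-SVP, in electronic energy in the gas phase, raises the barrier, counted from the reactant at its lowest located minimum, by 1.4 kcal/mol. Last in this row, going from B3LYP-D3(BJ)/def2-SVP to PBE0-D3(BJ)/def2-TZVP//B3LYP-D3(BJ)/def2-SVP, in electronic energy in the gas phase, moves the barrier, counted from the reactant at its lowest located minimum, by 0.8 kcal/mol: the two values count as about the same.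

Solvent comes last. At B3LYP-D3(BJ)/def2-SVP, in electronic energy, a conductor-like polarizable continuum model of toluene in place of the gas phase moves the barrier, counted from the reactant at its lowest located minimum, by 0.4 kcal/mol: the two values count as about the same. Next, at B3LYP-D3(BJ)/def2-SVP, in electronic energy, the SMD (solvation model based on density) continuum model of toluene in place of the gas phase moves the barrier, counted from the reactant at its lowest located minimum, by 0.7 kcal/mol: the two values count as about the same. In turn, at B3LYP-D3(BJ)/def2-SVP, in electronic energy, a conductor-like polarizable continuum model of acetonitrile in place of the gas phase moves the barrier, counted from the reactant at its lowest located minimum, by 0.7 kcal/mol: the two values count as about the same. Then, at B3LYP-D3(BJ)/def2-SVP, in electronic energy, the SMD (solvation model based on density) continuum model of acetonitrile in place of the gas phase moves the barrier, counted from the reactant at its lowest located minimum, by 1.0 kcal/mol: the two values count as about the same.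

Where does the step lead? The step has a 9.9 kcal/mol reaction energy in electronic energy between the minima at the two ends of the path at ωB97M-V/def2-TZVP//B3LYP-D3(BJ)/def2-SVP in the gas phase. The calculation also gives a 13.3 kcal/mol reaction energy in electronic energy between the minima at the two ends of the path at B3LYP-D3(BJ)/def2-SVP in the gas phase. The step shows a 9.2 kcal/mol reaction energy in electronic energy between the reactant and the product, each at its lowest located minimum at ωB97M-V/def2-TZVP//B3LYP-D3(BJ)/def2-SVP in the gas phase. The blind forecast of 9.0 kcal/mol for the reaction energy in electronic energy between the reactant and the product, each at its lowest located minimum at ωB97M-V/def2-TZVP//B3LYP-D3(BJ)/def2-SVP in the gas phase turned out 0.2 kcal/mol too low, which counts as a hit.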